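Bonds to make and break, read off the labels of this reaction: `COC[C:6](=[C:4]=[O:5])[C:9](C)=[O:10].C[C:2]#[C:1]C>>COC[c:6]1[c:4](=[O:5])[c:1](C)[c:2](C)[o:10][c:9]1C`. The step drawn here, read from left to right, is a [4+2] cycloaddition of an alpha-oxoketene with an alkyne to a 4H-pyran-4-one.

Two bonds form: O10-C2 and C4-C1. None is marked as breaking outright; every other change is one of bond order. The left-hand partner, `COC[C:6](=[C:4]=[O:5])[C:9](C)=[O:10]`, is a ketene: C4 stands between C6 and O5, with a double bond to each. C6 carries no hydrogen. Its two substituents are a methoxymethyl group and an acetyl group. The acetyl carbon is C9, which bears one methyl group and has O10 as its carbonyl oxygen. The other partner, `C[C:2]#[C:1]C`, is a symmetric alkyne: C1 and C2 share the triple bond, and each carries one methyl group.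

The oxoketene brings a chain of four atoms to the reaction: O10, C9, C6 and C4. The two ends of that chain, O10 and C4, are the atoms that take new bonds. The alkyne brings two atoms, C2 and C1, and these are the partners of O10 and C4 in that order. C9-C6, a single bond in the oxoketene, rises to a double bond. O10-C9 drops to a single bond, and so does C6-C4. C2-C1, the triple bond of the alkyne, is a double bond in the product. C4-O5 is drawn as a double bond on both sides of the arrow.

The product holds one new six-membered ring, with O10 as the ring oxygen and C4 as the ring carbonyl carbon bearing O5. C1, C2 and C9 each bear a methyl group, and C6 bears the methoxymethyl group.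

Counted from the separated molecules; in this class two molecules meet at the saddle point; all at B3LYP-D3(BJ)/def2-SVP in the gas phase, the geometries and harmonic frequencies too. Zero-point energy is what a molecule's vibrations keep at absolute zero; a barrier takes in its change from starting point to saddle point. This reaction's barrier: 14.4 kcal/mol in electronic energy, 15.6 kcal/mol with zero-point energy; the correction is +1.2 kcal/mol. Four in five of 239 counted reactions of the class show a correction from +0.7 kcal/mol to +1.3 kcal/mol, median +1.0 kcal/mol. Adding 1.0 kcal/mol to the electronic barrier of each of these reactions gave the one with zero-point energy to within 0.3 kcal/mol in at least four cases in five: the margin to keep. Here: 15.4 kcal/mol by the sum, 15.6 kcal/mol by the calculation: 0.2 kcal/mol apart, inside the margin.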